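Start with the drawing. In the ring of `C[c:3]1[cH:8][cH:1]c(=O)o[cH:4]1`, C1 carries a hydrogen and sits next to the carbonyl carbon, while C4 carries a hydrogen and sits next to the ring oxygen. The methyl group stands on C3, which is bonded to C4. In `C[C:6]#[C:2]Br`, C2 carries the bromine and C6 carries the methyl group.

The step as drawn: `C[c:3]1[cH:8][cH:1]c(=O)o[cH:4]1.C[C:6]#[C:2]Br>>C[C:3]1=[CH:8][C@H:1]2C(=O)O[C@@H:4]1[C:2](Br)=[C:6]2C`.

The step drawn here, read from left to right, is a Diels-Alder reaction of a 2-pyrone with an alkyne.

Two bonds form, C1-C6 and C4-C2.

Now the forecast, written down before any numbers. The forecaster reasoned that the ring would give up its delocalization once C1 and C4 turn tetrahedral. That loss was expected to put the barrier above that of an open-chain diene. The forecaster judged that neither the methyl group nor the bromine would be a strong acceptor or donor. It reasoned that the electronic match with the ring should be weak. Bending of the alkyne was expected to cost energy as well. For the overall energy, the forecaster reasoned that trading pi bonds for two new bonds should release a good deal of energy. It thought the lost delocalization and the bridged ring system would eat into that gain. The forecaster concluded that the step should still run downhill.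

Now for the convention: what follows is electronic energy at ωB97M-V/def2-TZVP on geometries from B3LYP-D3(BJ)/def2-SVP in the gas phase wherever nothing else is named, with each barrier counted from the separated molecules. For the climb to the saddle point, the calculation has a 22.5 kcal/mol barrier in electronic energy above the separated molecules at ωB97M-V/def2-TZVP//B3LYP-D3(BJ)/def2-SVP in the gas phase. The blind forecast of 31.0 kcal/mol for the barrier in electronic energy above the separated molecules at ωB97M-V/def2-TZVP//B3LYP-D3(BJ)/def2-SVP in the gas phase was 8.5 kcal/mol too high.

Next, walk through the kinds of energy. Zero-point energy comes first, with a 23.2 kcal/mol barrier in electronic energy with zero-point energy above the separated molecules at ωB97M-V/def2-TZVP//B3LYP-D3(BJ)/def2-SVP in the gas phase. Enthalpy brings a 22.8 kcal/mol barrier in enthalpy above the separated molecules at ωB97M-V/def2-TZVP//B3LYP-D3(BJ)/def2-SVP in the gas phase. The free energy then arrives at a 34.9 kcal/mol barrier in free energy (harmonic, 1 atm) above the separated molecules at ωB97M-V/def2-TZVP//B3LYP-D3(BJ)/def2-SVP in the gas phase. Changing how the low modes are handled gives a 35.6 kcal/mol barrier in free energy (low modes after Grimme, 1 atm) above the separated molecules at ωB97M-V/def2-TZVP//B3LYP-D3(BJ)/def2-SVP in the gas phase.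

Note to self: the standard state of a free energy for dissolved molecules is a fixed reference concentration of every species, in place of the fixed pressure used for a gas.

On the molar scale the calculation lands on a 33.7 kcal/mol barrier in free energy (low modes after Grimme, 1 M) above the separated molecules at ωB97M-V/def2-TZVP//B3LYP-D3(BJ)/def2-SVP in the gas phase. Its harmonic counterpart is a 33.0 kcal/mol barrier in free energy (harmonic, 1 M) above the separated molecules at ωB97M-V/def2-TZVP//B3LYP-D3(BJ)/def2-SVP in the gas phase.

So far everything counts from the separated molecules. The two partners also form a complex at the reactant end of the path, and from there the saddle point sits at a 29.2 kcal/mol barrier in electronic energy above the complex of the two partners at ωB97M-V/def2-TZVP//B3LYP-D3(BJ)/def2-SVP in the gas phase. The same zero in free energy yields a 30.2 kcal/mol barrier in free energy (low modes after Grimme, 1 M) above the complex of the two partners at ωB97M-V/def2-TZVP//B3LYP-D3(BJ)/def2-SVP in the gas phase. Counted from the complex of the two partners the barrier in electronic energy at B3LYP-D3(BJ)/def2-SVP in the gas phase is 8.6 kcal/mol higher than counted from the separated molecules. One caution: in a basis of this size each partner borrows the other's basis functions once the two are close, which lowers the complex and the transition state by a few kcal/mol against the separated molecules (basis-set superposition).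

Last, where the step leads. The step shows a -35.1 kcal/mol reaction energy in electronic energy between the minima at the two ends of the path at B3LYP-D3(BJ)/def2-SVP in the gas phase. It carries a -39.8 kcal/mol reaction energy in electronic energy between the minima at the two ends of the path at ωB97M-V/def2-TZVP//B3LYP-D3(BJ)/def2-SVP in the gas phase. It reaches a -46.4 kcal/mol reaction energy in electronic energy between the separate, relaxed molecules of the two sides at ωB97M-V/def2-TZVP//B3LYP-D3(BJ)/def2-SVP in the gas phase. The blind forecast of -16.0 kcal/mol for the reaction energy in electronic energy between the separate, relaxed molecules of the two sides at ωB97M-V/def2-TZVP//B3LYP-D3(BJ)/def2-SVP in the gas phase was 30.4 kcal/mol too high.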